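Question: how high is the barrier of the step `CC[CH:7]=[C:5]=O.FC(F)(F)c1cccc([CH:9]=[O:4])c1>>CC[C@H:7]1[C:5](=O)[O:4][C@H:9]1c1cccc(C(F)(F)F)c1`, and how does the figure change with the kind of energy quoted?

An ethyl group sits on C7, the terminal carbon of the ketene, and C5 beside it carries the ketene oxygen. C9 is the aldehyde carbon and O4 the aldehyde oxygen. C9 carries a phenyl ring with a trifluoromethyl group meta to the aldehyde. Two bonds form, C7-C9 and C5-O4, while C7-C5 and C9-O4 each drop to a single bond. The product holds a four-membered ring.

The step drawn here, read from left to right, is a [2+2] cycloaddition of a ketene with a carbonyl compound to a beta-lactone.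

The forecaster reasoned that the ethyl group on C7 would make C5 a slightly poorer electrophile and would raise the barrier. It reasoned that the trifluoromethyl-substituted ring would lower the nucleophilicity of O4 and would work against the first bonding event. It expected the same ring to make C9 more electrophilic and to help ring closure. The forecaster judged the barrier from the balance of these opposed effects. For the reaction energy, one would expect the exchange of two pi bonds for two sigma bonds to release energy. The forecaster reasoned that the four-membered ring and the lost conjugation of the aldehyde with the aryl ring should take some of that back. It expected the step to stay clearly downhill on balance.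

For the numbers, unless something else is named, an energy here is an electronic energy at ωB97M-V/def2-TZVP on geometries from B3LYP-D3(BJ)/def2-SVP in the gas phase, and a barrier is counted from the complex of the two partners. The calculation finds a barrier of 28.1 kcal/mol in electronic energy above the complex of the two partners at ωB97M-V/def2-TZVP//B3LYP-D3(BJ)/def2-SVP in the gas phase. The blind forecast of 31.0 kcal/mol for the barrier in electronic energy above the complex of the two partners at ωB97M-V/def2-TZVP//B3LYP-D3(BJ)/def2-SVP in the gas phase was 2.9 kcal/mol too high.

What stands beside this bare electronic figure? Zero-point energy is the vibrational energy that a molecule retains even in its lowest vibrational state. Counting it gives a barrier of 28.5 kcal/mol in electronic energy with zero-point energy above the complex of the two partners at ωB97M-V/def2-TZVP//B3LYP-D3(BJ)/def2-SVP in the gas phase. Enthalpy comes next, with a barrier of 27.4 kcal/mol in enthalpy above the complex of the two partners at ωB97M-V/def2-TZVP//B3LYP-D3(BJ)/def2-SVP in the gas phase. The harmonic treatment then brings a barrier of 29.0 kcal/mol in free energy (harmonic, 1 atm) above the complex of the two partners at ωB97M-V/def2-TZVP//B3LYP-D3(BJ)/def2-SVP in the gas phase. The low modes come in after that, and their treatment gives a barrier of 29.1 kcal/mol in free energy (low modes after Grimme, 1 atm) above the complex of the two partners at ωB97M-V/def2-TZVP//B3LYP-D3(BJ)/def2-SVP in the gas phase. The standard state is the remaining choice. The harmonic treatment there gives a barrier of 29.0 kcal/mol in free energy (harmonic, 1 M) above the complex of the two partners at ωB97M-V/def2-TZVP//B3LYP-D3(BJ)/def2-SVP in the gas phase. The low-mode treatment there gives a barrier of 29.1 kcal/mol in free energy (low modes after Grimme, 1 M) above the complex of the two partners at ωB97M-V/def2-TZVP//B3LYP-D3(BJ)/def2-SVP in the gas phase.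

The question left is where the step leads. The geometry level has a reaction energy of -23.9 kcal/mol in electronic energy between the minima at the two ends of the path at B3LYP-D3(BJ)/def2-SVP in the gas phase. The calculation ends on a reaction energy of -27.7 kcal/mol in electronic energy between the minima at the two ends of the path at ωB97M-V/def2-TZVP//B3LYP-D3(BJ)/def2-SVP in the gas phase. The blind forecast of -18.0 kcal/mol for the reaction energy in electronic energy between the minima at the two ends of the path at ωB97M-V/def2-TZVP//B3LYP-D3(BJ)/def2-SVP in the gas phase was 9.7 kcal/mol too high.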